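Look at the board with me: `F/[CH:6]=[CH:3]/[CH:1]=[CH2:5].COC(OC)[CH:4]=[O:2]>>COC(OC)[C@@H:4]1[CH2:5][CH:1]=[CH:3][C@@H:6](F)[O:2]1`. The forecaster thought first of the carbonyl group at C4, and it judged that the neighbouring acetal carbon would make that carbonyl more electrophilic.

The step drawn here, read from left to right, is a hetero-Diels-Alder reaction of a diene with a heterodienophile. Partner A is `[CH2:5]=[CH:1]/[CH:3]=[CH:6]/F`, which bears C1, C3, C5 and C6, and partner B is `COC([CH:4]=[O:2])OC`, which bears O2 and C4. Now read the drawing with me, because you can get this part for free. C5 is the methylene end of the diene, the fluorine stands on C6, and the dimethoxymethyl group stands on C4. Two bonds form, C5-C4 and C6-O2, and the product is a six-membered ring that contains O2. C1-C3 rises to a double bond, while C5-C1, C3-C6 and C4-O2 each drop to a single bond.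

What would the fluorine do? The forecaster reasoned that its lone pairs would feed density into the diene, which should make the remote end C5 the nucleophilic one. The main orbital interaction should then join C5 to the electrophilic C4. The forecaster pictured C5-C4 as an advanced bond at the saddle point. The forecaster judged O2 and C6 to be two relatively electron-rich centres (probably a mistake for C6, which its fluorine leaves electron-poor), so on that premise C6-O2 should lag and still be long.

And how high should the barrier be? The forecaster expected a carbonyl to be a poorer partner than an activated alkene, because the oxygen would have to give up part of its double bond. That should put the barrier above an all-carbon case, while the electrophilic carbon should give some help.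

What would the saddle point look like as a whole? The forecaster reasoned that a moderately exothermic closure would put the transition state in the centre overall. A carbon-carbon bond partly made and a carbon-oxygen bond hardly begun should point the same way.

Now open the calculation. What sort of path do you find? The path runs in one stage, and the saddle point has a single imaginary frequency of 471i cm-1. The reacting atoms form a ring of six atoms there, and the arrangement is exo.

Take the carbon-carbon bond to begin with. The finished ring has C5-C4 at 1.52 Å at the product end of the path, and the saddle point has C5-C4 at 2.06 Å at the transition state. The forecast of 2.05 Å for C5-C4 is 0.01 Å shorter than the calculated value and counts as a hit.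

What about the other new bond? The ring ends up with C6-O2 at 1.38 Å at the product end of the path, and the optimised saddle point carries C6-O2 at 2.07 Å at the transition state. The forecast of 2.60 Å for C6-O2 is 0.53 Å longer than the calculated value.

Now the energy. How high is that saddle point, and where does the product land? What follows is electronic energy at B3LYP-D3(BJ)/def2-SVP in the gas phase, with each barrier counted from the separated molecules, wherever nothing else is named. The step as a whole comes to a reaction energy of -39.6 kcal/mol at B3LYP-D3(BJ)/def2-SVP in the gas phase, in electronic energy, between the separate, relaxed molecules of the two sides.

You can read the barrier at several levels, so take them one at a time. Start with a 17.1 kcal/mol barrier at B3LYP-D3(BJ)/def2-TZVP//B3LYP-D3(BJ)/def2-SVP in the gas phase, in electronic energy, above the separated molecules. Next comes a 17.3 kcal/mol barrier at M06-2X/def2-TZVP//B3LYP-D3(BJ)/def2-SVP in the gas phase, in electronic energy, above the separated molecules. Then you have a 14.7 kcal/mol barrier at ωB97X-D/def2-SVP//B3LYP-D3(BJ)/def2-SVP in the gas phase, in electronic energy, above the separated molecules. Finally there is an 11.5 kcal/mol barrier at B3LYP-D3(BJ)/def2-SVP in the gas phase, in electronic energy, above the separated molecules. The blind forecast of 22.0 kcal/mol for the barrier in electronic energy above the separated molecules at B3LYP-D3(BJ)/def2-SVP in the gas phase lies 10.5 kcal/mol over the calculated value.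

One question remains for you: how far along is the saddle point? By bond order is meant the Wiberg bond order in the IAO basis, by charge the IAO charge. The bond order of C6-O2 at the transition state, 0.30, is smaller than that of C5-C4, 0.45. Along the diene chain you read a bond order of 1.41 for C1-C3 at the transition state, a bond order of 1.43 for C5-C1 and a bond order of 1.43 for C3-C6. The carbonyl shows a bond order of 1.45 for C4-O2.

Now put those on a scale from reactant to product. C5-C4 has covered 45% of the way to its product bond order, and C6-O2 has covered 29% of the way to its product bond order. The two forming bonds have made 37% of their change in bond order on average. The blind forecast that the transition state would be central does not hold: the saddle point is early.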